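`O(c1[c:3]c(-c2c3c(N)ncnc3n(C3Cc4ccccc4C3)n2)ccc1Br)C[CH:8]=[CH2:1]`

A: My aryl radical has an allyl group on the neighbouring oxygen. What happens when it closes onto that group?

B: How far apart do C3 and C8 stand at the saddle point, and how high is the climb to reach it? Look at the drawing: `O(c1[c:3]c(-c2c3c(N)ncnc3n(C3Cc4ccccc4C3)n2)ccc1Br)C[CH:8]=[CH2:1]>>c1cccc2CC(n3nc(c4c3ncnc4N)-c3[c:3]4[C@H:8]([CH2:1])COc4c(Br)cc3)Cc21`

Read left to right, the step is a five-membered ring closure by an aryl radical onto an allyl group.

Now read the reactant atom by atom. C3 is the radical carbon of the benzene ring. On one side it has the ring carbon that carries the nitrogen heterocycle, and on the other side the ring carbon that carries the oxygen. Bromine sits on the next ring carbon beyond that oxygen. From the oxygen the chain runs through a methylene group to C8, which bears one hydrogen and is double-bonded to the terminal C1.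

Two bonds matter. C8-C3 forms, and C1-C8 falls to a single bond. In the product, C1 is the radical carbon.

So how long is the forming bond at the saddle point, and how long is the double bond in that same picture? The optimised structure shows C8-C3 at 2.42 Å at the transition state, with a C1-C8 length of 1.34 Å at the transition state. Set that beside C1-C8 of length 1.32 Å in the path's first minimum and C1-C8 measuring 1.49 Å at the product end of the path. The new ring bond appears as C8-C3 measuring 1.52 Å at the product end of the path.

What does this geometry cost? For the energies, note that gas-phase electronic energy is meant, measured from the starting minimum. The origin of the coordinates and energies is OrbMol v2, a neural network potential. This step has a 1.7 kcal/mol barrier. A single initial conformer lies behind the barrier.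

And where does the step finish? The calculation puts it at a -36.3 kcal/mol reaction energy from one end of the path to the other. The potential imitates ωB97M-V in def2-TZVPD.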